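The forecaster could see the drawn structures, the list of bonds that change, and the level and medium of the calculation; it could see no energy, no length and no bond order. The reactant `[H]/[N:7]=[C:5](\[CH2:8][C:1]([NH2:3])=O)C(=C)C` carries an imine nitrogen N7 on C5, a methylene C8 between C5 and the carbonyl carbon C1, and a primary amide nitrogen N3 that bears H3. The products are `C=C(C)[C:5](=[CH2:8])[NH2:7]` and `[NH:3]=[C:1]=O`. Reading one side against the other, N7-H3 forms, N3-H3 breaks and C8-C1 breaks. The atoms N7, C5, C8, C1, N3 and H3 can be traced as a closed loop, and the reacting atoms form a ring of six atoms at the transition state.

The forecaster reasoned that the cost of such a cyclic fragmentation would lie mainly in stretching the carbon-carbon bond and in disturbing the amide group at C1. It thought that the forming cumulene and the new carbon-carbon double bond would repay this only in part. The forecaster argued that the amide nitrogen should give up its hydrogen less readily than a carboxylic acid does in the related loss of carbon dioxide, and that the leaving fragment should be less stable than carbon dioxide. It reasoned that the imine nitrogen would accept the hydrogen well. From these weights the forecaster inferred its value for the barrier. For the geometry, the forecaster pictured a carbon-carbon bond stretched beyond a normal single bond but still interacting, and it expected the hydrogen to sit roughly midway in its transfer. The forecaster judged that both reorganisations would proceed in concert, so that the transition state should be central.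

The geometry comes next. In the reactant minimum the optimised structure has an N3-H3 distance of 1.01 Å at the reactant end of the path and a C8-C1 distance of 1.54 Å. At the saddle point the hydrogen is found with an N7-H3 distance of 1.15 Å at the transition state. On this forming bond: the forecast of 1.30 Å for N7-H3 was 0.15 Å too long, which counts as a hit. The calculation also finds that N7-H3 at the transition state, 1.15 Å, is shorter than N3-H3, 1.55 Å. The hydrogen thus lies further towards N7 than the roughly midway position that the forecaster expected. The carbon-carbon bond shows a C8-C1 distance of 1.80 Å at the transition state. The forecast of 2.15 Å for C8-C1 was 0.35 Å too long.

How far has each bond come? As a convention, the bond orders are of Wiberg's kind, in the IAO basis and the charges are IAO charges, at B3LYP-D3(BJ)/def2-SVP. By this measure N7-H3 has made 67% of its change in bond order at the transition state, and N3-H3 has made 70% of its change in bond order. For the third bond, C8-C1 has made 36% of its change in bond order. In the sequence of events, along the path N3-H3 changes before C8-C1, and the path runs in one stage. The computed mean is this: on average the three forming and breaking bonds stand at 58% of their change in bond order at the transition state. As to the place of the saddle point, the blind forecast that the transition state would be central holds: this is a central transition state.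

What remains is the height of the climb. For the energies, unless something else is named, an energy here is an electronic energy at ωB97M-V/def2-TZVP on geometries from B3LYP-D3(BJ)/def2-SVP in the gas phase, and a barrier is counted from the minimum at the reactant end of the path. The fragmentation comes out with a reaction energy of 13.8 kcal/mol in electronic energy between the minima at the two ends of the path at ωB97M-V/def2-TZVP//B3LYP-D3(BJ)/def2-SVP in the gas phase. The saddle point stands at a 47.3 kcal/mol barrier in electronic energy above the minimum at the reactant end of the path at ωB97M-V/def2-TZVP//B3LYP-D3(BJ)/def2-SVP in the gas phase. Regarding that height, the blind forecast of 40.0 kcal/mol for the barrier in electronic energy above the minimum at the reactant end of the path at ωB97M-V/def2-TZVP//B3LYP-D3(BJ)/def2-SVP in the gas phase was 7.3 kcal/mol too low.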